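In the reaction as drawn, `C/[N:8]=[N+:9](\C)[N-:1]C(=O)C(F)(F)F.C[C:7]#[C:3]c1ncco1>>C[N:8]1[N:9](C)[N:1](C(=O)C(F)(F)F)[C:7](C)=[C:3]1c1ncco1`, the bonds N8-C3 and N1-C7 are new, N8-N9 drops to a single bond and C3-C7 drops to a double bond. N8 and N9 each carry a methyl group and N1 carries the trifluoroacetyl group. C7 carries a methyl group and C3 the oxazole ring. The product has a five-membered ring of N8, N9, N1, C7 and C3.

As drawn, from left to right, this step is a 1,3-dipolar cycloaddition of an azimine to an alkyne.

Which structures stand behind the energies? The saddle point and the minima on both sides were optimised at B3LYP-D3(BJ)/def2-SVP, and every other level here is a single point on those structures. At the saddle point the reacting atoms form a ring of five atoms.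

How high is that saddle point, and how far apart lie the two ends of the path? Energies are given in electronic energy at B3LYP-D3(BJ)/def2-SVP in the gas phase, unless something else is named, and a barrier is counted from the complex of the two partners. The step has a barrier in electronic energy above the complex of the two partners at B3LYP-D3(BJ)/def2-SVP in the gas phase that comes to 19.4 kcal/mol. The path as a whole has a reaction energy in electronic energy between the minima at the two ends of the path at B3LYP-D3(BJ)/def2-SVP in the gas phase that comes to -44.8 kcal/mol.

What do the same structures give when the basis set is exchanged and the functional kept? One single point yields a barrier in electronic energy above the complex of the two partners at B3LYP-D3(BJ)/6-31G(d)//B3LYP-D3(BJ)/def2-SVP in the gas phase that comes to 18.4 kcal/mol. For the whole path the same single point yields a reaction energy in electronic energy between the minima at the two ends of the path at B3LYP-D3(BJ)/6-31G(d)//B3LYP-D3(BJ)/def2-SVP in the gas phase that comes to -43.2 kcal/mol. Set against B3LYP-D3(BJ)/def2-SVP, B3LYP-D3(BJ)/6-31G(d)//B3LYP-D3(BJ)/def2-SVP moves the barrier, counted from the complex of the two partners, by 0.9 kcal/mol, which counts as about the same, both in electronic energy in the gas phase.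

And with a further basis set? This single point brings a barrier in electronic energy above the complex of the two partners at B3LYP-D3(BJ)/def2-TZVP//B3LYP-D3(BJ)/def2-SVP in the gas phase that comes to 20.9 kcal/mol. The two ends of the path are then separated by a reaction energy in electronic energy between the minima at the two ends of the path at B3LYP-D3(BJ)/def2-TZVP//B3LYP-D3(BJ)/def2-SVP in the gas phase that comes to -37.6 kcal/mol. Set against B3LYP-D3(BJ)/def2-SVP, B3LYP-D3(BJ)/def2-TZVP//B3LYP-D3(BJ)/def2-SVP raises the barrier, counted from the complex of the two partners, by 1.6 kcal/mol, both in electronic energy in the gas phase.

Which values come with a second functional on that same basis set? The step now has a barrier in electronic energy above the complex of the two partners at PBE0-D3(BJ)/def2-TZVP//B3LYP-D3(BJ)/def2-SVP in the gas phase that comes to 19.2 kcal/mol. For the path there is a reaction energy in electronic energy between the minima at the two ends of the path at PBE0-D3(BJ)/def2-TZVP//B3LYP-D3(BJ)/def2-SVP in the gas phase that comes to -47.3 kcal/mol. Set against B3LYP-D3(BJ)/def2-SVP, PBE0-D3(BJ)/def2-TZVP//B3LYP-D3(BJ)/def2-SVP moves the barrier, counted from the complex of the two partners, by 0.2 kcal/mol, which counts as about the same, both in electronic energy in the gas phase.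

One functional remains, taken on two basis sets. What does it give on the basis set of the optimisation? The saddle point stands at a barrier in electronic energy above the complex of the two partners at ωB97X-D/def2-SVP//B3LYP-D3(BJ)/def2-SVP in the gas phase that comes to 21.7 kcal/mol. The path has a reaction energy in electronic energy between the minima at the two ends of the path at ωB97X-D/def2-SVP//B3LYP-D3(BJ)/def2-SVP in the gas phase that comes to -51.2 kcal/mol. Set against B3LYP-D3(BJ)/def2-SVP, ωB97X-D/def2-SVP//B3LYP-D3(BJ)/def2-SVP raises the barrier, counted from the complex of the two partners, by 2.4 kcal/mol, both in electronic energy in the gas phase.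

What does it give on the last basis set? Here the step has a barrier in electronic energy above the complex of the two partners at ωB97X-D/6-311+G(d,p)//B3LYP-D3(BJ)/def2-SVP in the gas phase that comes to 22.5 kcal/mol. The two ends of the path stand at a reaction energy in electronic energy between the minima at the two ends of the path at ωB97X-D/6-311+G(d,p)//B3LYP-D3(BJ)/def2-SVP in the gas phase that comes to -44.5 kcal/mol. Set against B3LYP-D3(BJ)/def2-SVP, ωB97X-D/6-311+G(d,p)//B3LYP-D3(BJ)/def2-SVP raises the barrier, counted from the complex of the two partners, by 3.2 kcal/mol, both in electronic energy in the gas phase.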